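`N#C[C:8]1=[C:4](C2CCCC2)[O:6][C:1](=[O:2])[C:10]1=[O:5]`

A: Read the ring as drawn before anything else. It has five members, with one oxygen among them.

B: And the groups on it?

A: C8 carries the cyano group and C4 the cyclopentyl group, and a double bond joins C8 to C4. O6 links C4 to C1. C1 holds the carbonyl oxygen O2, C10 holds the carbonyl oxygen O5, and C10 is bonded to C1 and to C8.

B: What is drawn to happen to that ring?

A: The step is drawn as `N#C[C:8]1=[C:4](C2CCCC2)[O:6][C:1](=[O:2])[C:10]1=[O:5]>>N#C[C:8]([C:4](C1CCCC1)=[O:6])=[C:10]=[O:5].[C-:1]#[O+:2]`.

A: The step drawn here, read from left to right, is a loss of carbon monoxide from a furan-2,3-dione to an alpha-oxoketene.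

B: Which bonds does that touch?

A: Two bonds break, O6-C1 and C1-C10, and C1 leaves with O2 as carbon monoxide, with C1-O2 rising to a triple bond. In the open chain, O6-C4 rises to a double bond. C10-C8 rises to a double bond. C8-C4 drops to a single bond. C8 keeps the cyano group, and C4 keeps the cyclopentyl group.

B: What is open, then? How high is the saddle point on the way there? From which starting point is it counted? How far does the number move when the level changes on one and the same set of structures?

A: Take the height in one convention. What follows is electronic energy at ωB97M-V/def2-TZVP on geometries from B3LYP-D3(BJ)/def2-SVP in the gas phase, with each barrier counted from the reactant at its lowest located minimum, wherever nothing else is named. On that count the step has a 27.1 kcal/mol barrier in electronic energy above the reactant at its lowest located minimum at ωB97M-V/def2-TZVP//B3LYP-D3(BJ)/def2-SVP in the gas phase.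

B: The path also has a minimum at its reactant end. What does a count from there give?

A: The calculation arrives at a 27.1 kcal/mol barrier in electronic energy above the minimum at the reactant end of the path at ωB97M-V/def2-TZVP//B3LYP-D3(BJ)/def2-SVP in the gas phase.

B: Now hold the structures and change the level. What comes out?

A: One set of structures, the saddle point and the minima on both sides as optimised at B3LYP-D3(BJ)/def2-SVP, gives a barrier in electronic energy above the reactant at its lowest located minimum in the gas phase of 28.3 kcal/mol at B3LYP-D3(BJ)/def2-SVP, 25.0 kcal/mol at B3LYP-D3(BJ)/def2-TZVP, 26.6 kcal/mol at M06-2X/6-311+G(d,p), 35.1 kcal/mol at PBE0-D3(BJ)/def2-SVP and 27.1 kcal/mol at ωB97M-V/def2-TZVP.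

B: How far does each stand from the level of the geometry?

A: Set against B3LYP-D3(BJ)/def2-SVP, B3LYP-D3(BJ)/def2-TZVP//B3LYP-D3(BJ)/def2-SVP lowers the barrier, counted from the reactant at its lowest located minimum, by 3.3 kcal/mol; both barriers are in electronic energy in the gas phase. Set against B3LYP-D3(BJ)/def2-SVP, M06-2X/6-311+G(d,p)//B3LYP-D3(BJ)/def2-SVP lowers the barrier, counted from the reactant at its lowest located minimum, by 1.7 kcal/mol; both barriers are in electronic energy in the gas phase.

B: And the remaining one?

A: Set against B3LYP-D3(BJ)/def2-SVP, PBE0-D3(BJ)/def2-SVP//B3LYP-D3(BJ)/def2-SVP raises the barrier, counted from the reactant at its lowest located minimum, by 6.8 kcal/mol; both barriers are in electronic energy in the gas phase.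

B: All of those belong to the gas phase. What happens with a continuum around the molecule?

A: At B3LYP-D3(BJ)/def2-SVP, in electronic energy, a conductor-like polarizable continuum model of toluene in place of the gas phase raises the barrier, counted from the reactant at its lowest located minimum, by 2.0 kcal/mol. At B3LYP-D3(BJ)/def2-SVP, in electronic energy, the SMD (solvation model based on density) continuum model of toluene in place of the gas phase raises the barrier, counted from the reactant at its lowest located minimum, by 3.4 kcal/mol.

B: And with the other solvent?

A: At B3LYP-D3(BJ)/def2-SVP, in electronic energy, a conductor-like polarizable continuum model of acetonitrile in place of the gas phase raises the barrier, counted from the reactant at its lowest located minimum, by 3.6 kcal/mol. At B3LYP-D3(BJ)/def2-SVP, in electronic energy, the SMD (solvation model based on density) continuum model of acetonitrile in place of the gas phase raises the barrier, counted from the reactant at its lowest located minimum, by 5.3 kcal/mol.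

B: Where does the step lead?

A: The step has a 19.3 kcal/mol reaction energy in electronic energy between the minima at the two ends of the path at B3LYP-D3(BJ)/def2-SVP in the gas phase. It also has a 12.9 kcal/mol reaction energy in electronic energy between the minima at the two ends of the path at ωB97M-V/def2-TZVP//B3LYP-D3(BJ)/def2-SVP in the gas phase.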